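`CC(C)(C)[C:8]1=[CH:7][CH2:4][O:9][S@:2](=O)[CH2:6]1>>CC(C)(C)[C:8]([CH:7]=[CH2:4])=[CH2:6].O=[S:2]=[O:9]`

`O=[S@@:2]1[CH2:6][CH:8]=[CH:7][CH2:4][O:9]1>>O=[S:2]=[O:9].[CH2:6]=[CH:8][CH:7]=[CH2:4]`

The two reactions drawn here belong to one class: read from left to right, each is a retro-hetero-Diels-Alder loss of sulfur dioxide from a sultine to a diene.

Same core in the tert-butyl member and the hydrogen member: a six-membered ring running S2, C6, C8, C7, C4, O9 and back to S2. Sulfur carries one further oxygen outside the ring, and C8-C7 is the ring's one carbon-carbon double bond. Two bonds break, C6-S2 and C4-O9, and the ring comes apart into two molecules. Nothing forms between atoms that were apart. The remaining changes are in bond order: C6-C8 rises to a double bond, C7-C4 rises to a double bond, C8-C7 drops to a single bond, and O9-S2 rises to a double bond. One thing separates the members: the group on C8, tert-butyl in the tert-butyl member and hydrogen in the hydrogen member. C8 is a ring atom, and neither breaking bond ends there. It is directly bonded to C6, one end of the breaking C6-S2 bond, and it stands two bonds from C4, the carbon end of the other breaking bond. The products are sulfur dioxide, holding S2, O9 and the outer oxygen, and a diene with the chain C6, C8, C7, C4: butadiene from the hydrogen member, and butadiene with tert-butyl on C8 from the tert-butyl member.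

Both members' barriers are counted from the reactant at its lowest located minimum; each structure is the one optimised in the gas phase, and the solvent model is laid on it by a single point; electronic energy and the level B3LYP-D3(BJ)/def2-SVP hold for every barrier here; gaps of 1.0 kcal/mol or less are left uncalled.

The tert-butyl member's barrier stands at 19.9 kcal/mol and the hydrogen member's at 21.5 kcal/mol in the gas phase: the two lie 1.6 kcal/mol apart, and the tert-butyl member has the lower barrier.

In a conductor-like polarizable continuum model of acetonitrile one finds a barrier of 19.9 kcal/mol for the tert-butyl member and of 21.3 kcal/mol for the hydrogen member; the tert-butyl member's is the lower by 1.4 kcal/mol.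

The barriers move by 0.0 kcal/mol for the tert-butyl member and by -0.2 kcal/mol for the hydrogen member between the gas phase and the conductor-like model of acetonitrile: the gap (the hydrogen member's barrier less the tert-butyl member's) goes from +1.6 kcal/mol to +1.4 kcal/mol and so moves by 0.2 kcal/mol.

Across 240 counted pairs of 221 reactions in this class, 0.5 kcal/mol is the median size of a barrier's move and 0.3 kcal/mol that of a gap's; eight of ten gaps move by 0.7 kcal/mol or less; of the 117 pairs whose gap is called in the gas phase, the order is kept in the conductor-like model of acetonitrile by 109, turned round by none and too close to call for 8; the count holds this pair too.

With a further pair of the class in view, take the gap in the gas phase as the estimate of the gap in the conductor-like model of acetonitrile, usually to within 0.7 kcal/mol; a single barrier moves further, though by less than twice as much: 0.5 kcal/mol in the median against 0.3 kcal/mol; what is counted is how the change of medium carries through a pair, not the error of the continuum model.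

For this pair the gap's move is 0.2 kcal/mol: within the 0.7 kcal/mol of eight in ten; the order of the two holds, with the tert-butyl member the lower in the gas phase as in the conductor-like model of acetonitrile.

How often such an estimate holds was counted on some computed cases of the class; for further cases it may hold less often.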